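What the forecaster could see was the drawing of the step, the bonds that change, the level and the medium; it could see no number of the calculation. The step is drawn as `C[C:5](O)([OH:9])[CH:8]=[CH2:6]>>C/[C:5](O)=[CH:8]\[CH2:6][OH:9]`. C5 bears a methyl group and two hydroxyl oxygens, one of them O9, and it is joined through C8 to the terminal carbon C6. O9 leaves C5 and attaches to C6: C6-O9 forms, C5-O9 breaks, C8-C6 drops to a single bond and C5-C8 rises to a double bond. No bond to hydrogen changes.

The forecaster pictured O9 bridging C5 and C6 in a four-centre arrangement with C8 between them. It reasoned that a concerted shift of this sort should be electronically disfavoured because O9 would have to keep partial bonding to both carbons while the pi system reorganised. The forecaster thought the substitution on C5 would moderate this cost. Positive charge should build on C5 with the stretching of C5-O9, and the remaining hydroxyl group should donate a lone pair into that vacancy. The forecaster concluded that this ion-pair-like polarisation should lower the cost relative to a bare allyl alcohol shift. The methyl group should help slightly. The forecaster judged the two ends of the path to be roughly balanced in energy. It concluded that the saddle point should sit near the middle. The forecaster expected both carbon-oxygen distances to be long and close to each other. It reasoned that C5-O9 should be slightly the shorter because the stabilised C5 side would hold on a little longer.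

Energies come next: what follows is electronic energy at ωB97M-V/def2-TZVP on geometries from B3LYP-D3(BJ)/def2-SVP in the gas phase wherever nothing else is named, with each barrier counted from the minimum at the reactant end of the path. For the step as a whole the calculation gives a reaction energy of 5.4 kcal/mol in electronic energy between the minima at the two ends of the path at ωB97M-V/def2-TZVP//B3LYP-D3(BJ)/def2-SVP in the gas phase. At this level the step is more uphill than the rough balance that the forecaster expected. On the height of the climb, the barrier in electronic energy above the minimum at the reactant end of the path in the gas phase, always with the saddle point and the minima on both sides as optimised at B3LYP-D3(BJ)/def2-SVP, comes to 64.9 kcal/mol at B3LYP-D3(BJ)/def2-SVP, 70.2 kcal/mol at M06-2X/def2-TZVP and 65.9 kcal/mol at ωB97M-V/def2-TZVP. The blind forecast of 41.0 kcal/mol for the barrier in electronic energy above the minimum at the reactant end of the path at ωB97M-V/def2-TZVP//B3LYP-D3(BJ)/def2-SVP in the gas phase was 24.9 kcal/mol too low.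

The geometry can now be taken bond by bond. Start with the forming bond, which ends the path with C6-O9 measuring 1.43 Å at the product end of the path. On the way there the calculation finds C6-O9 measuring 2.15 Å at the transition state. The forecast of 2.10 Å for C6-O9 was 0.05 Å too short, which counts as a hit. The breaking bond starts from C5-O9 measuring 1.41 Å at the reactant end of the path. The optimised structure then has C5-O9 measuring 2.22 Å at the transition state. The forecast of 2.00 Å for C5-O9 was 0.22 Å too short. Set against each other, C6-O9 at the transition state, 2.15 Å, is shorter than C5-O9, 2.22 Å. The forecast that C5-O9 would be slightly the shorter does not hold. The motion across the barrier carries a single imaginary frequency of 537i cm-1. C6-O9 makes up 68% of the stretching of the two forming and breaking bonds in the imaginary mode, while C5-O9 makes up 32% of the stretching of the two forming and breaking bonds in the imaginary mode.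

In what comes next, bond orders are Wiberg bond orders in the IAO basis and charges are IAO charges, at B3LYP-D3(BJ)/def2-SVP. The calculation assigns C6-O9 with a bond order of 0.38 at the transition state and C5-O9 with a bond order of 0.31. The carbon frame carries C8-C6 with a bond order of 1.54 and C5-C8 with a bond order of 1.31. Expressed as progress, C6-O9 has covered 40% of the way to its product bond order, and C5-O9 has covered 69% of the way to its product bond order. At the transition state, C5-O9 is further along than C6-O9, and along the path the bonds change in one stage. On average the two forming and breaking bonds stand at 54% of their change in bond order at the transition state. The blind forecast that the transition state would be central holds: the saddle point is central.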